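Notes to self, the step as drawn: `O=c1o[cH:4][cH:2][c:3](C(F)(F)F)[cH:9]1.CS[C:6]#[CH:5]>>CS[C:6]1=[CH:5][C@H:4]2OC(=O)[C@@H:9]1[C:3](C(F)(F)F)=[CH:2]2`.

On seeing these structures the forecaster thought that the pyrone ring would act as a cyclic diene through the chain C4, C2, C3, C9, and that the alkyne would supply the other two carbons in a single transition state. The step drawn here, read from left to right, is a Diels-Alder reaction of a 2-pyrone with an alkyne. Partner A is `O=c1[cH:9][c:3](C(F)(F)F)[cH:2][cH:4]o1`, which bears C2, C3, C4 and C9, and partner B is `[CH:5]#[C:6]SC`, which bears C5 and C6.

What the drawing gives for free: the ring oxygen sits on C4, the ring carbonyl carbon sits on C9, the trifluoromethyl group sits on C3, and the methylthio group sits on C6. Two bonds form, C9-C6 and C4-C5. In the product the ester group links C4 and C9.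

Now the forecaster's line of thought. It reasoned that the pyrone would be electron-poor, with the ester group and the trifluoromethyl group both pulling density from the ring. It judged that C4 should carry the strongest partial positive character. The forecaster expected the sulfur lone pair to push density onto C5, which would make C5 the nucleophilic end and leave C6 comparatively poor. The forecaster reasoned that C5 should pair with C4. From that pairing it inferred an asynchronous transition state. For the barrier, the forecaster argued that an alkyne should be a sluggish partner and that the pyrone should give up part of its ring stabilization on the way up. It judged that the match between the sulfur-bearing alkyne and the doubly activated pyrone should offset some of that cost. The forecaster concluded that the transition state would be central, with bond formation partly complete at one centre and only beginning at the other.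

Over to the calculation. The path runs in one stage.

Take the bond between C9 and C6. The optimised saddle point has C9-C6 at 2.46 Å at the transition state. The forecast of 2.55 Å for C9-C6 is 0.09 Å longer than the calculated value and counts as a hit.

Then the bond between C4 and C5, where the structure shows C4-C5 at 2.09 Å. The forecast of 2.12 Å for C4-C5 is 0.03 Å longer than the calculated value and counts as a hit.

For reference, the two new bonds end up with C9-C6 at 1.53 Å at the product end of the path and C4-C5 at 1.52 Å.

Next, how far the bonding has come. By bond order is meant the Wiberg bond order in the IAO basis, by charge the IAO charge, at B3LYP-D3(BJ)/def2-SVP. The forming bonds carry a bond order of 0.24 for C9-C6 at the transition state and a bond order of 0.39 for C4-C5. C9-C6 has covered 24% of the way to its product bond order, and C4-C5 has covered 39% of the way to its product bond order.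

The drawing also changes inside the old skeleton: C3-C2 rises to a double bond, C9-C3 and C2-C4 each drop to a single bond, and C6-C5 is triple in partner B and double in the product. At the saddle point the ring carries a bond order of 1.40 for C3-C2 at the transition state, a bond order of 1.42 for C9-C3 and a bond order of 1.34 for C2-C4. The former alkyne unit has a bond order of 2.34 for C6-C5.

Two overall measures of progress belong here. The two forming bonds have made 32% of their change in bond order on average. The structure has a synchronicity of 0.77 at the transition state. The blind forecast that the transition state would be central does not hold: the saddle point is early.

Orbitals, for the record: the calculation has the HOMO of partner B at -6.2 eV at B3LYP-D3(BJ)/def2-SVP and the LUMO of partner A at -2.5 eV at B3LYP-D3(BJ)/def2-SVP. The gap from the HOMO of partner A to the LUMO of partner B at B3LYP-D3(BJ)/def2-SVP, 7.1 eV, is larger than the gap from the HOMO of partner B to the LUMO of partner A at B3LYP-D3(BJ)/def2-SVP, 3.7 eV.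

Now the energies. Unless something else is named, an energy here is an electronic energy with zero-point energy at M06-2X/def2-TZVP on geometries from B3LYP-D3(BJ)/def2-SVP in the gas phase, and a barrier is counted from the separated molecules. Comparing the two ends of the path, the step has a reaction energy of -34.5 kcal/mol in electronic energy with zero-point energy between the separate, relaxed molecules of the two sides at M06-2X/def2-TZVP//B3LYP-D3(BJ)/def2-SVP in the gas phase.

How does the climb divide between distortion and interaction? The 18.6 kcal/mol of electronic energy to distort partner A, the 12.2 kcal/mol of electronic energy to distort partner B and the electronic interaction energy of -15.4 kcal/mol between them add up to the barrier of 15.4 kcal/mol in electronic energy above the separated molecules at B3LYP-D3(BJ)/def2-SVP in the gas phase.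

The barrier to remember for this step is a barrier of 21.3 kcal/mol in electronic energy with zero-point energy above the separated molecules at M06-2X/def2-TZVP//B3LYP-D3(BJ)/def2-SVP in the gas phase. The blind forecast of 24.0 kcal/mol for the barrier in electronic energy with zero-point energy above the separated molecules at M06-2X/def2-TZVP//B3LYP-D3(BJ)/def2-SVP in the gas phase lies 2.7 kcal/mol over the calculated value.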